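Student: What actually happens, bond by bond, when these two molecules join up?

Tutor: Let us read the drawing slowly: `C[CH:4]=[N+:1]=[N-:3].C[C:8]#[C:6]C1CCCC1>>C[C@@H:4]1[N:1]=[N:3][C:6](C2CCCC2)=[C:8]1C`. On the left stands a small molecule built around the chain C4, N1, N3. C4 carries a methyl group and one hydrogen and is joined to N1, and N1 is joined to N3, the terminal nitrogen. N1 bears a formal positive charge and N3 a formal negative charge. The second molecule has a carbon-carbon triple bond between C8 and C6. C8 carries a methyl group, and C6 carries a cyclopentyl group. As drawn, from left to right, this step is a 1,3-dipolar cycloaddition of a diazo compound to an alkyne.

Now compare the two sides. On the right, C4 is bonded to C8 and N3 is bonded to C6, so two bonds form, C4-C8 and N3-C6, and a ring closes through C4, N1, N3, C6 and C8. C4-N1 drops to a single bond. C8-C6 is drawn triple on the left and double on the right. N1 and N3 bear no formal charge on the right. The methyl groups and the cyclopentyl group stay on the atoms that carried them.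

The drawing has told us what changes. How high the path climbs and where its summit lies are still open, and those go to the calculation. For the energies, here the level is B3LYP-D3(BJ)/def2-SVP in the gas phase, energies are told in electronic energy and a barrier is measured from the complex of the two partners, save where something else is named. For the bonds, the bond orders are of Wiberg's kind, in the IAO basis and the charges are IAO charges.

Take the pairs that must join, C4 with C8 and N3 with C6: the point at 4% of the stretch of the path in which the bonds change has an electronic energy at B3LYP-D3(BJ)/def2-SVP in the gas phase of 12.9 kcal/mol above the complex of the two partners, with 2.62 Å for C4-C8 (bond order 0.07), 2.58 Å for N3-C6 (0.06).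

Where does the transition state lie? The transition state is reached at 30% of the stretch of the path in which the bonds change. How high does it stand? The calculation gives a barrier of 19.2 kcal/mol at B3LYP-D3(BJ)/def2-SVP in the gas phase, in electronic energy, above the complex of the two partners. Beside that value stands a barrier of 21.0 kcal/mol at ωB97M-V/def2-TZVP//B3LYP-D3(BJ)/def2-SVP in the gas phase, in electronic energy, above the complex of the two partners.

What share of their change in bond order have the forming bonds made there? At the transition state the two forming bonds stand, on average, at 26% of their change in bond order; under 40% counts as early and over 60% as late, so it is early; the per cent of the stretch measures something else, the place on the way. Along the path the bonds change in one stage.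

Now look again at C4, C8, N3 and C6: the point at 74% of the stretch of the path in which the bonds change has an electronic energy at B3LYP-D3(BJ)/def2-SVP in the gas phase of 12.0 kcal/mol below the complex of the two partners, with 1.72 Å for C4-C8 (bond order 0.87), 1.89 Å for N3-C6 (0.75).

The point at 74% of that stretch is not the path's end: its energy stands 36.3 kcal/mol above the minimum at the product end of the path. The step as drawn has a -48.3 kcal/mol reaction energy at B3LYP-D3(BJ)/def2-SVP in the gas phase, in electronic energy, between the minima at the two ends of the path.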